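A forecaster working blind had the drawn structures, the list of bonds that change, the level and the medium in front of it; it had no number from the calculation, neither an energy nor a length nor a charge. The reaction before it is `CO[c:4]1o[cH:3][cH:8][cH:6]1.CC/[CH:9]=[N:2]/C>>CC[C@@H:9]1[C@:4]2(OC)O[C@@H:3]([CH:8]=[CH:6]2)[N:2]1C`. The step drawn here, read from left to right, is a hetero-Diels-Alder reaction of a diene with a heterodienophile. Partner A is `CO[c:4]1[cH:6][cH:8][cH:3]o1`, which bears C3, C4, C6 and C8, and partner B is `CC/[CH:9]=[N:2]/C`, which bears N2 and C9.

Partner A is a five-membered ring with one ring oxygen, and that oxygen is flanked by C3 and C4. C4 carries a methoxy group and C3 a hydrogen, while C6 and C8 complete the ring. Partner B holds a carbon-nitrogen double bond between C9 and N2; C9 carries an ethyl group and N2 a methyl group. As drawn, C4-C9 and C3-N2 form, so the two partners join at both ends. In the product the ring oxygen bridges C3 and C4, C6-C8 rises to a double bond, and C4-C6, C8-C3 and C9-N2 each drop to a single bond.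

The forecaster reasoned that the methoxy group on C4 would push electron density into the ring of partner A. It judged partner B a poor partner, with no electron-withdrawing group on its carbon-nitrogen double bond. Dearomatising the ring of partner A should also cost real energy. The forecaster inferred its barrier from these factors. It expected the two new bonds to develop unevenly. It reasoned that C9 would be the electrophilic end and that C4 would receive the push from the methoxy group and the ring oxygen, mistaking C4 for the nucleophilic end, which in this diene is the far carbon, C3. On that mistaken premise, C4-C9 should be the more developed bond at the transition state, and C3-N2 should stay noticeably longer. The forecaster judged that the transition state would be neither very early nor very late. It concluded that the bond lengths would lie between those of the separated partners and those of the product.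

The exo transition state, with its reacting atoms in a ring of six, has a single imaginary frequency of 570i cm-1. The optimised structure has C4-C9 at 2.09 Å at the transition state; the forecast of 2.10 Å for C4-C9 proved 0.01 Å too long, which counts as a hit. The other forming bond stands at C3-N2 at 1.96 Å, and the forecast of 2.35 Å for C3-N2 proved 0.39 Å too long. The product shows C4-C9 at 1.58 Å at the product end of the path and C3-N2 at 1.49 Å.

The next question is how far the bonding has moved at the saddle point. Bond orders are Wiberg bond orders in the IAO basis and charges are IAO charges, at B3LYP-D3(BJ)/def2-SVP. The forming bonds appear as C4-C9 with a bond order of 0.44 at the transition state and C3-N2 with a bond order of 0.47. Around the ring of partner A stand C6-C8 with a bond order of 1.56, C4-C6 with a bond order of 1.22 and C8-C3 with a bond order of 1.25. The carbon-nitrogen bond of partner B appears as C9-N2 with a bond order of 1.38. On average the two forming bonds stand at 49% of their change in bond order. The blind forecast that the transition state would be central holds: the saddle point is central. C3-N2 and C4-C9 are about equally far along at the transition state. Along the path the bonds change in one stage.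

What remains is the energy of the step. Energies are given in electronic energy at ωB97M-V/def2-TZVP//B3LYP-D3(BJ)/def2-SVP in the gas phase and a barrier is counted from the separated molecules, unless something else is named. Overall the step has a -5.4 kcal/mol reaction energy at ωB97M-V/def2-TZVP//B3LYP-D3(BJ)/def2-SVP in the gas phase, in electronic energy, between the separate, relaxed molecules of the two sides. Bending partner A into its transition-state geometry takes an electronic distortion energy of partner A of 29.2 kcal/mol at B3LYP-D3(BJ)/def2-SVP in the gas phase. For partner B the calculation has an electronic distortion energy of partner B of 18.8 kcal/mol at B3LYP-D3(BJ)/def2-SVP in the gas phase. Against these stands an electronic interaction energy of -20.7 kcal/mol between the two distorted partners at the transition state at B3LYP-D3(BJ)/def2-SVP in the gas phase. The geometry level yields a 27.4 kcal/mol barrier at B3LYP-D3(BJ)/def2-SVP in the gas phase, in electronic energy, above the separated molecules. The reference value is a 30.5 kcal/mol barrier at ωB97M-V/def2-TZVP//B3LYP-D3(BJ)/def2-SVP in the gas phase, in electronic energy, above the separated molecules; the blind forecast of 28.0 kcal/mol for the barrier in electronic energy above the separated molecules at ωB97M-V/def2-TZVP//B3LYP-D3(BJ)/def2-SVP in the gas phase proved 2.5 kcal/mol too low.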